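`C[Si](C)(C)C/[C:7](=[N:9]\C)[C:3](C)=[N+:5]=[N-:1]>>C[Si](C)(C)C[c:7]1[n:9](C)[n:1][n:5][c:3]1C`

`COC/[C:7](=[N:9]\C)[C:3](C)=[N+:5]=[N-:1]>>COC[c:7]1[n:9](C)[n:1][n:5][c:3]1C`

The pair shown is made of two reactions of a single class: from left to right as drawn, a ring closure of an alpha-diazoimine to a 1,2,3-triazole each time.

The single change between the two structures lies on C7: the (trimethylsilyl)methyl member bears a (trimethylsilyl)methyl group there, the methoxymethyl member a methoxymethyl group. Each group is joined to C7 through its methylene carbon. The left-hand side of each member is an open chain. In it, C7 carries a double bond to N9, which bears a methyl group, and a single bond to C3, which bears a methyl group and the diazo unit of N5 and N1, with a formal positive charge on N5 and a formal negative charge on N1. The right-hand side of each member is a five-membered triazole ring with no formal charges. The new bond is N9-N1, and it closes the ring through C7, C3 and N5. No connection between atoms is lost. Drawn with localised ring bonds, N9-C7 and C3-N5 each drop to a single bond and C7-C3 rises to a double bond. On both sides the changed group sits on C7, an atom whose bonds change, and C7 is bonded to N9, one end of the new bond.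

Either member's reaction energy is a difference between the reactant and the product, each at its lowest located minimum: right-hand side less left-hand side; the four numbers rest on the structures optimised in the gas phase; what is compared throughout is the electronic reaction energy at B3LYP-D3(BJ)/def2-SVP; lower means more negative or less positive, and a lower member is named only where the two differ by more than 1.0 kcal/mol. The reaction energies in the gas phase are -24.6 kcal/mol (the (trimethylsilyl)methyl member) and -28.2 kcal/mol (the methoxymethyl member), so that the methoxymethyl member lies 3.6 kcal/mol lower. Taken in a conductor-like polarizable continuum model of toluene, the reaction energy is -27.0 kcal/mol in the (trimethylsilyl)methyl member's case and -30.0 kcal/mol in the methoxymethyl member's: a difference of 3.0 kcal/mol, and the methoxymethyl member lies lower. The methoxymethyl member's reaction energy less the (trimethylsilyl)methyl member's equals the energy of an exchange on paper, in which the methoxymethyl member's reaction runs forwards and the (trimethylsilyl)methyl member's backwards. Putting the conductor-like model of toluene in place of the gas phase shifts the (trimethylsilyl)methyl member's reaction energy by -2.4 kcal/mol and the methoxymethyl member's by -1.8 kcal/mol; the difference reads -3.6 kcal/mol in the gas phase and -3.0 kcal/mol in the conductor-like model of toluene and so changes by 0.6 kcal/mol. Within the class (31 counted pairs from 31 reactions), a reaction energy shifts by 2.3 kcal/mol in the median, a difference by 0.5 kcal/mol (sizes only); eight in ten differences change by 0.8 kcal/mol at most; a lower member is named in the gas phase in 23 pairs; in the conductor-like model of toluene that member stays lower in 23, gives way in none, and the call is too close in none; that count includes this pair. If a further pair from the class is to be judged, take the difference in the conductor-like model of toluene to be its value in the gas phase: within 0.8 kcal/mol of that value eight times out of ten; the lower member stays the lower in 23 of 23 pairs that can be ranked; for a single reaction energy the median shift is 2.3 kcal/mol, two times the difference's 0.5 kcal/mol or more; the accuracy of the continuum model is not what these counts test. This pair's own difference changes by 0.6 kcal/mol between the two settings, within the rule's 0.8 kcal/mol; and the methoxymethyl member keeps the lower reaction energy from the gas phase to the conductor-like model of toluene.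

How often such an estimate holds was counted on some computed cases of the class; for further cases it may hold less often.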